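Where on its path does the saddle point of the step `C[C@H:8](OC(F)(F)F)[C:5](=O)[CH:2]=[N+:4]=[N-:3]>>C[C@H:8](OC(F)(F)F)[CH:2]=[C:5]=O.[N:4]#[N:3]` lie, and where does that place the step among those of its class?

The bonds to be made and broken are these: C8-C2 forms, C8-C5 breaks and C2-N4 breaks. As drawn, from left to right, this step is a Wolff rearrangement.

The reactant, `C[C@H:8](OC(F)(F)F)[C:5](=O)[CH:2]=[N+:4]=[N-:3]`, is a diazo ketone. Its chain runs from a methyl group through C8 to the carbonyl carbon C5, and on to the diazo carbon C2, which is joined to N4, and N4 to N3. N4 carries the formal positive charge and N3 the formal negative charge, so the molecule is neutral overall. C8 is a stereocentre. It bears a hydrogen, the methyl group and the oxygen of a trifluoromethoxy group, and its fourth bond goes to C5. The carbon at the far end of that group carries three fluorine atoms and stands two bonds from C8. C5 bears the carbonyl oxygen and has C8 and C2 as its other neighbours. C2 bears one hydrogen.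

The products are the ketene `C[C@@H:8]([CH:2]=[C:5]=O)OC(F)(F)F` and dinitrogen, `N#N`. In the ketene, C2 bears its hydrogen and C8, and C5 has only C2 and the oxygen as neighbours. No formal charges remain on either product.

The account of the step reads directly from these structures. C8 leaves C5 with all three of its groups and attaches at the neighbouring carbon, C2. C2 gives up N4, so its count of neighbours stays at three, with C8 in the place of N4. As drawn, C2 also takes the place of C5 around the stereocentre C8. N4 departs with N3 as dinitrogen. The C5-C2 bond rises to a double bond, and the N4-N3 bond, drawn double in the reactant, rises to a triple bond in dinitrogen. The carbonyl oxygen stays on C5 and the trifluoromethoxy group stays on C8, so the migrating carbon bears that oxygen on both sides of the equation. One bond thus forms and two break in the same step.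

At B3LYP-D3(BJ)/def2-SVP in the gas phase: electronic energies, counted from the minimum at the reactant end of the path; a bond's progress is the share made of its change in Wiberg bond order between the path's two ends. 45.4 kcal/mol up to the saddle point, -27.7 kcal/mol from end to end of the path. At the saddle point C8-C2 measures 2.23 Å (bond order 0.18), C8-C5 measures 1.65 Å (bond order 0.71) and C2-N4 measures 2.13 Å (bond order 0.24). The 90 steps of its class, computed alike, have a median of 40% for how far the three forming and breaking bonds have come at the saddle point, and eight of ten lie between 39% and 41%; here it is 41% on the mean: this step lies at the upper edge of that span. Cut in two at their median reaction energy, -23.2 kcal/mol, these steps part so: the more downhill half has its saddle points at a median of 40%, the other half at 40%: in this class the two halves do not part clearly; this step is of the more downhill half. Three classes, computed alike and ordered by their median reaction energies, each with that median and, behind it, the median of how far the bonds have come at its saddle points: a 1,3-dipolar cycloaddition of a nitrile sulfide to an alkene, 410 steps: -33.6 kcal/mol, 27%; this step's class, 90 steps: -23.2 kcal/mol, 40%; an electrocyclic ring opening of a cyclobutenone to a vinylketene, 632 steps: -1.5 kcal/mol, 59%. With the geometries unchanged, a better level, ωB97M-V/def2-TZVP, gives this step a barrier of 37.0 kcal/mol. For steps of this kind ωB97M-V/def2-TZVP puts the reaction energy about 10 kcal/mol lower than B3LYP-D3(BJ)/def2-SVP does, which would make it about -38 kcal/mol for this step. At ωB97M-V/def2-TZVP the median reaction energy for this step's class would be about -33 kcal/mol in place of -23.2 kcal/mol. At ωB97M-V/def2-TZVP the median reaction energy for the 1,3-dipolar cycloaddition of a nitrile sulfide to an alkene would be about -44 kcal/mol in place of -33.6 kcal/mol.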